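I start with the drawings. The acetoxy member is `CC(=O)O[CH:3]1[CH:4]=[CH:5][CH:2]=[CH:8]1` and the pentafluorophenyl member is `Fc1c(F)c(F)c([CH:3]2[CH:4]=[CH:5][CH:2]=[CH:8]2)c(F)c1F`. Each has a five-membered ring with two double bonds and one saturated carbon. That carbon is C3. It holds H3 and the varied group. I walk the ring: C3, C4, C5, C2, C8 and back to C3. So C8 is a direct neighbour of C3.

Now the step itself. For the acetoxy member it reads `CC(=O)O[C@H:3]1[CH:4]=[CH:5][CH:2]=[CH:8]1>>CC(=O)O[C:3]1=[CH:4][CH:5]=[CH:2][CH2:8]1`. H3 moves from C3 to C8. H3-C3 breaks and H3-C8 forms. C3-C4 rises to a double bond, and so does C5-C2. C4-C5 drops to a single bond, and so does C2-C8. One bond forms and one breaks.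

I place the change. The group sits on C3, an atom that loses a bond. Nothing else varies between the two molecules.

The forecaster pictured C3 flattening at the transition state. It reasoned that a flat ring carrying five fluorines should accept electron density from C3 by conjugation. The forecaster argued that the electronegative oxygen should strengthen the H3-C3 bond (probably a mistake, since an oxygen usually weakens a C-H bond on the carbon that bears it) and that C3 would resist becoming trigonal. It expected the pentafluorophenyl member to have the lower barrier, and it guessed a size for the gap.

Unless something else is named, an energy here is an electronic energy at ωB97M-V/def2-TZVP on geometries from B3LYP-D3(BJ)/def2-SVP in the gas phase, and a barrier is counted from the minimum at the reactant end of the path. On the ordering of the two members, the blind forecast that the pentafluorophenyl member would have the lower barrier holds: the barrier in electronic energy above the minimum at the reactant end of the path at ωB97M-V/def2-TZVP//B3LYP-D3(BJ)/def2-SVP in the gas phase for the acetoxy member, 26.9 kcal/mol, is higher than that for the pentafluorophenyl member, 25.0 kcal/mol. The blind forecast of 3.0 kcal/mol for the gap by which the pentafluorophenyl member would lie below the other, both barriers taken in electronic energy above the minimum at the reactant end of the path at ωB97M-V/def2-TZVP//B3LYP-D3(BJ)/def2-SVP in the gas phase, came out 1.1 kcal/mol too large, which counts as a hit. Member to member, the barrier in electronic energy above the minimum at the reactant end of the path at ωB97M-V/def2-TZVP//B3LYP-D3(BJ)/def2-SVP in the gas phase of the acetoxy member lies 1.9 kcal/mol above that of the pentafluorophenyl member.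

Now I open each transition state. Before any bond gets a number: the charges are IAO charges and the bond orders are of Wiberg's kind, in the IAO basis, at B3LYP-D3(BJ)/def2-SVP. I ask how far H3-C3 and H3-C8 have come, and how H3 and C8 are charged. The two members are about the same in the mean share of their change in bond order that the two forming and breaking bonds have made, the charge on H3, the charge on C8 and the synchronicity, all at the transition state. In the calculation, the transition state is central in both members.

Next I look at C3, the atom that carries the group. The computed charges there are plain: the charge on C3 at the transition state of the pentafluorophenyl member, -0.07 e, is more negative than that at the transition state of the acetoxy member, 0.12 e.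

I go on to the far end of the step. There, the reaction energy in electronic energy between the minima at the two ends of the path at ωB97M-V/def2-TZVP//B3LYP-D3(BJ)/def2-SVP in the gas phase for the acetoxy member, -2.8 kcal/mol, is higher than that for the pentafluorophenyl member, -4.5 kcal/mol.

One more look, at the method that made the geometries. There the acetoxy member has a barrier of 25.3 kcal/mol in electronic energy above the minimum at the reactant end of the path at B3LYP-D3(BJ)/def2-SVP in the gas phase for the acetoxy member, and the pentafluorophenyl member has a barrier of 23.6 kcal/mol in electronic energy above the minimum at the reactant end of the path at B3LYP-D3(BJ)/def2-SVP in the gas phase for the pentafluorophenyl member.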